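What happens along the path of `O=C(C(F)(F)F)[C:4](/[CH:5]=[CH:1]/COC[CH:6]=[CH2:8])=[CH2:3]>>O=C(C(F)(F)F)[C:4]1=[CH:5][C@@H:1]2COC[C@H:6]2[CH2:8][CH2:3]1`, bond by bond, and how high is its barrier?

The trifluoroacetyl group sits on C4. C4 carries the methylene end C3 by a double bond and is joined on its other side to C5, and C5 is double-bonded to C1. C1 bears the ether arm, two methylene groups around one oxygen, and this arm ends at C6, whose double bond runs to the methylene end C8. As drawn, from left to right, this step is an intramolecular Diels-Alder reaction. Two bonds form, C1-C6 and C3-C8. C5-C4 rises to a double bond, and C1-C5, C4-C3 and C6-C8 each drop to a single bond. The drawn product carries a six-membered carbocycle fused to a five-membered ring that holds the ether oxygen.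

From these structures the forecaster reasoned that the trifluoroacetyl group would draw electron density away from C4 and C3. It reasoned that C3 would be a very electron-poor carbon and that C8 would be the more electron-rich end of the alkene. The forecaster expected C8 to pair with C3, so C3-C8 should change before C1-C6. The forecaster pictured both new bonds forming in one stage with no intermediate. It argued that the polarisation by the trifluoroacetyl group and the tether should pull the barrier down. The forecaster judged that the transition state would stand central on the path.

For the calculation, energies are given in electronic energy at B3LYP-D3(BJ)/def2-SVP in the gas phase, unless something else is named, and a barrier is counted from the minimum at the reactant end of the path. The charges are IAO charges and the bond orders are of Wiberg's kind, in the IAO basis. The bonds to look at are C1-C6 and C3-C8. 1% into the stretch of the path in which the bonds change, the electronic energy at B3LYP-D3(BJ)/def2-SVP in the gas phase stands at 6.9 kcal/mol above the minimum at the reactant end of the path; C1-C6 is 2.67 Å long (bond order 0.05), C3-C8 is 2.81 Å long (0.06).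

Where does the transition state lie? The transition state comes at 44% of the stretch of the path in which the bonds change. How high does it stand? The calculation finds a 13.8 kcal/mol barrier in electronic energy above the minimum at the reactant end of the path at B3LYP-D3(BJ)/def2-SVP in the gas phase. Beside it stands a 19.2 kcal/mol barrier in electronic energy above the minimum at the reactant end of the path at ωB97M-V/def2-TZVP//B3LYP-D3(BJ)/def2-SVP in the gas phase. The blind forecast of 23.0 kcal/mol for the barrier in electronic energy above the minimum at the reactant end of the path at B3LYP-D3(BJ)/def2-SVP in the gas phase came out 9.2 kcal/mol too high. As for its place on the path, the blind forecast that the transition state would be central does not hold: judged by how far the bond changes have come, the transition state is early.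

Take each new bond at the middle of its change. C3-C8 reaches half of its change at 52% of the stretch of the path in which the bonds change, and C1-C6 reaches half of its change at 59% of that stretch. On the sequence, the blind forecast that C3-C8 would change before C1-C6 along the path has the numbers leaning in its favour: they put C3-C8 ahead, though not by enough on every measure for a firm call. The forecast that the path would run in one stage holds: along the path the bonds change in one stage.

The same two bonds, C1-C6 and C3-C8, are read once more beyond the transition state. 77% into the stretch of the path in which the bonds change, the electronic energy at B3LYP-D3(BJ)/def2-SVP in the gas phase stands at 6.3 kcal/mol below the minimum at the reactant end of the path; C1-C6 is 1.95 Å long (bond order 0.71), C3-C8 is 1.82 Å long (0.86). The point at 77% of that stretch is not the path's end: its energy stands 33.3 kcal/mol above the minimum at the product end of the path. The step has a -39.6 kcal/mol reaction energy in electronic energy between the minima at the two ends of the path at B3LYP-D3(BJ)/def2-SVP in the gas phase.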